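The question is how high the barriers are on the four paths by which a six-membered ring holding sulfur and oxygen loses sulfur dioxide, and what goes along with the barrier. The drawn ring, `O=[S@@:1]1[O:6][CH2:8][CH:7]=[CH:4][C@H:5]1c1cccc(Cl)c1`, holds S1, O6, C8, C7, C4 and C5. S1 carries a doubly bonded oxygen and sits between O6 and C5. C5 carries one hydrogen and a chlorophenyl group, with the chlorine meta to the bond that joins the aryl ring to C5. O6 is joined to the methylene C8, and C7 and C4 share the double bond of the ring.

The reaction as drawn is `O=[S@@:1]1[O:6][CH2:8][CH:7]=[CH:4][C@H:5]1c1cccc(Cl)c1>>O=[S:1]=[O:6].Clc1cccc(/[CH:5]=[CH:4]/[CH:7]=[CH2:8])c1`. C5-S1 and C8-O6 break, and S1 leaves with O6 as sulfur dioxide. O6-S1 rises to a double bond. In the carbon chain, C5-C4 rises to a double bond, C7-C8 rises to a double bond and C4-C7 drops to a single bond.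

The bonds are the same on all four paths. The fork lies in the names: the exo E-alkene path, the endo Z-alkene path, the endo E-alkene path and the exo Z-alkene path. The drawn configurations at S1 and C5 differ from path to path, but only the relative configuration matters: where paths are drawn from rings that are opposite at both centres, those rings are mirror images, and either enantiomer can take either path. The E-alkene paths end in `C=C/C=C/c1cccc(Cl)c1` and the Z-alkene paths in `C=C/C=C\c1cccc(Cl)c1`, each beside `O=S=O`. The transition state of each path has the reacting atoms in a ring of six atoms, endo on two paths and exo on the other two.

The forecaster reasoned that the geometry of the new alkene would count most. It reasoned that the aryl group on C5 would have to swing inward to reach the Z-alkene, and that this would cost energy in the transition state and in the product. The E-alkene paths were expected to let the aryl group conjugate freely with the new double bond. The forecaster expected that both E-alkene paths would lie below both Z-alkene paths. It expected that the endo shape would bring the oxygen on sulfur over the diene in a stabilising contact. The forecaster expected that the endo path of each pair would lie below the exo path, and that the gap between the E-alkene and Z-alkene paths would exceed the gap between endo and exo.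

What follows is electronic energy at ωB97M-V/def2-TZVP on geometries from B3LYP-D3(BJ)/def2-SVP in the gas phase wherever nothing else is named, with each barrier counted from the reactant at its lowest located minimum. On the four barriers, the blind forecast that the barriers would rise in the order the endo E-alkene path, the exo E-alkene path, the endo Z-alkene path and the exo Z-alkene path holds: in rising order of the barrier in electronic energy above the reactant at its lowest located minimum at ωB97M-V/def2-TZVP//B3LYP-D3(BJ)/def2-SVP in the gas phase: the endo E-alkene path, 23.8 kcal/mol; the exo E-alkene path, 25.9 kcal/mol; the endo Z-alkene path, 28.8 kcal/mol; the exo Z-alkene path, 31.7 kcal/mol.

Between the two E-alkene paths, the endo E-alkene path is favoured over the exo E-alkene path, of the paths computed. In numbers, the barrier in electronic energy above the reactant at its lowest located minimum at ωB97M-V/def2-TZVP//B3LYP-D3(BJ)/def2-SVP in the gas phase of the endo E-alkene path lies 2.1 kcal/mol below that of the exo E-alkene path. The levels tried differ on this verdict. The level of the geometries gives a 17.8 kcal/mol barrier in electronic energy above the reactant at its lowest located minimum at B3LYP-D3(BJ)/def2-SVP in the gas phase on the exo E-alkene path. Beside it stands an 18.3 kcal/mol barrier in electronic energy above the reactant at its lowest located minimum at B3LYP-D3(BJ)/def2-SVP in the gas phase on the endo E-alkene path.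

The transition states come next. Bond orders are Wiberg bond orders in the IAO basis and charges are IAO charges, at B3LYP-D3(BJ)/def2-SVP. Along the reaction path, the transition state is central in all four paths. The two breaking bonds can be read one at a time. C8-O6 has made 49% of its change in bond order at the transition state of the exo E-alkene path, and C8-O6 has made 53% of its change in bond order at the transition state of the endo Z-alkene path. C8-O6 has made 52% of its change in bond order at the transition state of the endo E-alkene path, and C8-O6 has made 52% of its change in bond order at the transition state of the exo Z-alkene path. For the carbon-sulfur bond, in rising order of the share of its change in bond order that C5-S1 has made at the transition state: the endo E-alkene path, 59%, and the endo Z-alkene path, 60%, and the exo E-alkene path, 60%, about the same; the exo Z-alkene path, 66%. At the sulfur atom, in rising order of the charge on S1 at the transition state: the exo Z-alkene path, 1.17 e; the exo E-alkene path, 1.20 e; the endo E-alkene path, 1.23 e, and the endo Z-alkene path, 1.24 e, about the same.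

Does the charge on S1 at the transition state go along with the barrier?

Among the four paths, in four of the five pairs that differ in both, the lower barrier in electronic energy above the reactant at its lowest located minimum at ωB97M-V/def2-TZVP//B3LYP-D3(BJ)/def2-SVP in the gas phase goes with the more positive charge on S1 at the transition state, in the other one with the less positive; in one further pair the barrier differs though that charge does not.

Now the reaction energies. Across the series, in rising order of the reaction energy in electronic energy between the separate, relaxed molecules of the two sides at ωB97M-V/def2-TZVP//B3LYP-D3(BJ)/def2-SVP in the gas phase: the endo E-alkene path, 6.2 kcal/mol, and the exo E-alkene path, 6.3 kcal/mol, about the same; the exo Z-alkene path, 8.5 kcal/mol, and the endo Z-alkene path, 8.6 kcal/mol, about the same.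

Does the reaction energy go along with the barrier here?

Among the four paths, in every pair that differs in both, the lower barrier in electronic energy above the reactant at its lowest located minimum at ωB97M-V/def2-TZVP//B3LYP-D3(BJ)/def2-SVP in the gas phase goes with the lower reaction energy between the separate, relaxed molecules of the two sides; in two further pairs the barrier differs though the reaction energy does not.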